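Notes on this pair. Methoxymethyl member: `CO[C:2](C)=[C:9]=O.COC[CH:5]=[O:1]>>COC[C@@H:5]1[C@@:2](C)(OC)[C:9](=O)[O:1]1`. Methyl member: `CO[C:2](C)=[C:9]=O.C[CH:5]=[O:1]>>CO[C@@:2]1(C)[C:9](=O)[O:1][C@@H:5]1C`. Taken from left to right as drawn, each of the two reactions is a [2+2] cycloaddition of a ketene with a carbonyl compound to a beta-lactone.

Same in both: the ketene on the left-hand side. Its C2 carries a methoxy group and a methyl group and has a double bond to C9, and C9 has a double bond to its own oxygen. Beside the ketene stands the carbonyl compound, with C5 double-bonded to O1. The right-hand side of each member is one molecule, a beta-lactone, and its ring has four atoms. Reading round that ring gives C2, C5, O1, C9. The bond changes are the same for both members. Two bonds are new on the right: C2-C5 joins the two carbons, and C9-O1 joins the ketene's C9 to the carbonyl oxygen. C2-C9 drops to a single bond, and C5-O1 drops to a single bond. Nothing breaks: both of those atom pairs stay bonded.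

The one changed group is on C5: methoxymethyl in the methoxymethyl member, methyl in the methyl member. On the left it stands on the carbonyl carbon. On the right it stands on the ring carbon C5, between C2 and O1 in the ring. On both sides it sits directly on an atom whose bonds change. The oxygen of the methoxymethyl group stands one carbon away from C5.

For both members the reaction energy is taken between the separate, relaxed molecules of the two sides, right-hand side less left-hand side; neither the level nor the medium changes: each number is a reaction energy at B3LYP-D3(BJ)/def2-SVP in the gas phase; lower means more negative or less positive, and a lower member is named only where the two differ by more than 1.0 kcal/mol; the four numbers rest on the structures optimised at B3LYP-D3(BJ)/def2-SVP, on which the harmonic frequencies are computed at the same level; a molecule's zero-point-corrected energy takes in, beside the electronic energy, the energy that its harmonic vibrations keep at absolute zero. The reaction energies in electronic energy are -43.3 kcal/mol (the methoxymethyl member) and -41.8 kcal/mol (the methyl member); the two differ by 1.5 kcal/mol, with the methoxymethyl member the lower. The methoxymethyl member's reaction energy in the zero-point-corrected energy amounts to -38.5 kcal/mol, the methyl member's to -36.8 kcal/mol, so that the methoxymethyl member lies 1.7 kcal/mol lower. The difference, the methyl member's reaction energy less the methoxymethyl member's, is itself a reaction energy: that of a formal exchange, the methyl member's reaction run forwards and the methoxymethyl member's run backwards. As the kind of energy changes, the methoxymethyl member's reaction energy shifts by +4.8 kcal/mol, the methyl member's by +5.0 kcal/mol; the difference was +1.5 kcal/mol and becomes +1.7 kcal/mol: a change of 0.2 kcal/mol. The count for this class covers 461 pairs built from 357 reactions: this change of the kind of energy shifts a reaction energy by 4.8 kcal/mol and the difference within a pair by 0.2 kcal/mol, median sizes; in eight pairs out of ten the difference changes by at most 0.4 kcal/mol; of 393 pairs with a lower member in electronic energy, that member is still the lower in the zero-point-corrected energy in 388, the other one in none, and the call is too close in 5; this pair is one of the pairs counted for the class. If a pair is a new one of this class, the difference in the zero-point-corrected energy can be put equal to the one in electronic energy, a rule that is off by 0.4 kcal/mol or less eight times out of ten; in 388 of the 393 ranked pairs the lower member stays the same; single reaction energies are shifted at least twice as much, 4.8 kcal/mol against 0.2 kcal/mol in the median; whether the harmonic treatment is right in itself, these counts do not say. This pair: a change of 0.2 kcal/mol in the difference, within the 0.4 kcal/mol that covers eight pairs in ten; and the methoxymethyl member keeps the lower reaction energy from electronic energy to the zero-point-corrected energy.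

How often such an estimate holds was counted on some computed cases of the class; for further cases it may hold less often.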